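`C[C:8]1=[CH:3][CH2:11][C:7](c2ccc(C#N)cc2)=[CH:1][CH2:5]1`

H11-H5 is the one bond that has to be made, and H11-C11 and C5-H5 are the two that have to be broken. Those three changes take two hydrogen atoms off a carbon ring and join them as a hydrogen molecule, `[H][H]`. A single example sets out what all five members share: `C[C:8]1=[CH:3][CH2:11][C:7](c2ccc(C#N)cc2)=[CH:1][CH2:5]1>>C[c:8]1[cH:3][cH:11][c:7](-c2ccc(C#N)cc2)[cH:1][cH:5]1.[H][H]`. The ring of `C[C:8]1=[CH:3][CH2:11][C:7](c2ccc(C#N)cc2)=[CH:1][CH2:5]1` has six carbon atoms. C11 and C5 each bear two hydrogen atoms as drawn, and they stand opposite each other, with C3 and C8 on one side of the ring and C7 and C1 on the other. C3-C8 and C1-C7 are the drawn double bonds. A methyl group stands on C8 in every member. The ring of `C[c:8]1[cH:3][cH:11][c:7](-c2ccc(C#N)cc2)[cH:1][cH:5]1` is a benzene ring. On the way there C11-C3, C11-C7, C8-C5 and C5-C1 gain double-bond character, and C3-C8 and C1-C7 lose double-bond character.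

Before any number comes in, a sceptic wants to know exactly what is being varied. It is the group on C7, and in all five members that group is itself a benzene ring, joined to C7 by one bond. C7 is bonded directly to C11 and to C1, and C1 is bonded to C5. The substituents stand on the outer ring, whose bonds stay as drawn. In the 4-cyanophenyl member, `C[C:8]1=[CH:3][CH2:11][C:7](c2ccc(C#N)cc2)=[CH:1][CH2:5]1`, the cyano group stands three ring bonds from the carbon attached to C7. In the 3-cyanophenyl member, `CC1=CCC(c2cccc(C#N)c2)=CC1`, the cyano group stands two ring bonds from that carbon, and the fluorine atom of the 3-fluorophenyl member, `CC1=CCC(c2cccc(F)c2)=CC1`, has that place too. In the 2-chlorophenyl member, `CC1=CCC(c2ccccc2Cl)=CC1`, the chlorine atom stands one ring bond from it. The pentafluorophenyl member, `CC1=CCC(c2c(F)c(F)c(F)c(F)c2F)=CC1`, has a fluorine atom on each of the five remaining carbons of the outer ring.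

The structures therefore allow more than one grouping. By the kind of group, the 4-cyanophenyl and 3-cyanophenyl members form a pair. By the place of a single substituent, the 3-cyanophenyl and 3-fluorophenyl members form a pair. By a halogen on the carbon next to the point of attachment, the 2-chlorophenyl and pentafluorophenyl members form a pair. Which of these groupings, if any, shows up in the energies? Drawings cannot say, and a height has to be in hand before the question means anything.

So how high is the climb, and does the group on C7 move it at all? Barriers are counted from the minimum at the reactant end of the path; unless something else is named they are given in electronic energy, in the gas phase, at ωB97M-V/def2-TZVP//B3LYP-D3(BJ)/def2-SVP. For the five members the climb comes out, in rising order of the barrier in electronic energy above the minimum at the reactant end of the path at ωB97M-V/def2-TZVP//B3LYP-D3(BJ)/def2-SVP in the gas phase: the 3-fluorophenyl member, 50.0 kcal/mol, and the 4-cyanophenyl member, 50.0 kcal/mol, and the 3-cyanophenyl member, 50.1 kcal/mol, and the 2-chlorophenyl member, 50.4 kcal/mol, and the pentafluorophenyl member, 50.6 kcal/mol, about the same. Those five values cover a range of 0.6 kcal/mol between the lowest and the highest value of the barrier in electronic energy above the minimum at the reactant end of the path at ωB97M-V/def2-TZVP//B3LYP-D3(BJ)/def2-SVP in the gas phase in the series.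

A barrier leaves open where the path ends, and that is the next thing to establish. Does the energy of the products, measured against the reactant, change from member to member along with the barrier? The end of the path comes out, in rising order of the reaction energy in electronic energy between the minima at the two ends of the path at ωB97M-V/def2-TZVP//B3LYP-D3(BJ)/def2-SVP in the gas phase: the 3-fluorophenyl member, 0.6 kcal/mol, and the 4-cyanophenyl member, 0.7 kcal/mol, and the 3-cyanophenyl member, 0.9 kcal/mol, and the 2-chlorophenyl member, 1.5 kcal/mol, and the pentafluorophenyl member, 1.5 kcal/mol, about the same.

Two heights still say nothing about the saddle point itself. What does the structure look like at the top of the climb, and how far has each bond travelled there? Terms need fixing for this: by bond order is meant the Wiberg bond order in the IAO basis, by charge the IAO charge, at B3LYP-D3(BJ)/def2-SVP. The place of the saddle point along the path comes next: the transition state is central in all five members. For one of the cyano pair, the three forming and breaking bonds have made 48% of their change in bond order on average at the transition state of the 4-cyanophenyl member. Turning to the member with five fluorine atoms, the three forming and breaking bonds have made 48% of their change in bond order on average at the transition state of the pentafluorophenyl member.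

An average can hide a great deal, and a sceptic asks what it hides here. The group on C7 stands next to C11 and reaches C5 through C1, so the ring is uneven as drawn. Does one of the two breaking bonds, H11-C11 or C5-H5, run ahead of the other in any member? At the transition state of the 2-chlorophenyl member, C5-H5 and H11-C11 are about equally far along, and C5-H5 and H11-C11 are about equally far along at the transition state of the pentafluorophenyl member. Of the cyano pair, at the transition state of the 4-cyanophenyl member, C5-H5 and H11-C11 are about equally far along, and C5-H5 and H11-C11 are about equally far along at the transition state of the 3-cyanophenyl member. The one member left gives the same answer: C5-H5 and H11-C11 are about equally far along at the transition state of the 3-fluorophenyl member.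

How evenly do the bonds change overall, taking each of the pairs drawn above? The calculation has a synchronicity of 0.95 at the transition state of the 3-fluorophenyl member, beside a synchronicity of 0.95 at the transition state of the 3-cyanophenyl member. The halogen pair shows a synchronicity of 0.95 at the transition state of the 2-chlorophenyl member, beside a synchronicity of 0.95 at the transition state of the pentafluorophenyl member.

One question remains: how is charge shared among the four atoms around the breaking bonds? On the side of C11, the pentafluorophenyl member shows -0.15 e on C11 at the transition state of the pentafluorophenyl member, next to 0.03 e on H11. On the side of C5, that member shows -0.16 e on C5, next to 0.04 e on H5. The 3-fluorophenyl member has, on that side, -0.16 e on C5 at the transition state of the 3-fluorophenyl member, next to 0.03 e on H5.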